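The question set is how the two hydrogens of the amine borane reach the carbonyl compound, and how high the barrier on that path stands. The answer starts at the reactant end of the path, with the structures as drawn: `[BH3-:9][NH3+:7].CC(C)C[C:4](C(F)(F)F)=[O:1]>>[BH2:9][NH2:7].CC(C)C[C@@H:4](C(F)(F)F)[OH:1]`. As drawn, from left to right, this step is a transfer of two hydrogens from an amine borane to a carbonyl group.

On the left, B9 and N7 are joined; B9 carries H9 with two further hydrogens, and N7 carries H7 with two further hydrogens. In the other reactant, C4 carries the trifluoromethyl group and a branched alkyl chain, and it is double-bonded to O1. H9 leaves B9 and H7 leaves N7, so B9-H9 and H7-N7 break. H9 lands on C4 and H7 lands on O1, so H9-C4 and H7-O1 form. C4-O1 drops to a single bond. B9 and N7 stay joined on the right. These structures leave three matters open: the height of the barrier, the place of the transition state, and the order in which the four bonds move.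

For the numbers, energies are given in electronic energy at B3LYP-D3(BJ)/def2-SVP in the gas phase, unless something else is named, and a barrier is counted from the complex of the two partners. For the bonds, bond orders are Wiberg bond orders in the IAO basis.

The atoms to watch are H7, between N7 and O1, and H9, between B9 and C4. 2% into the stretch of the path in which the bonds change, the electronic energy at B3LYP-D3(BJ)/def2-SVP in the gas phase stands at 3.1 kcal/mol above the complex of the two partners; H7-O1 is 1.76 Å long (bond order 0.08), H9-C4 is 2.05 Å long (0.06), H7-N7 is 1.04 Å long (0.82), B9-H9 is 1.23 Å long (0.89). The path runs in one stage.

How high is the barrier on this path? The calculation arrives at a barrier of 7.2 kcal/mol in electronic energy above the complex of the two partners at B3LYP-D3(BJ)/def2-SVP in the gas phase. Beside it stands a barrier of 11.4 kcal/mol in electronic energy above the complex of the two partners at ωB97M-V/def2-TZVP//B3LYP-D3(BJ)/def2-SVP in the gas phase.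

Where does the transition state lie? The transition state lies at 43% of the stretch of the path in which the bonds change. How much of the bond change has happened at that point? The four forming and breaking bonds have made 35% of their change in bond order at the transition state, on average: by that measure (under 40% early, over 60% late) it is early; where it lies on the way, in per cent of the stretch, is another measure.

How does H7-N7 compare there with B9-H9? At the transition state, H7-N7 is less advanced than B9-H9. And H7-N7 with H9-C4? At the transition state, H7-N7 is less advanced than H9-C4. And H7-N7 with H7-O1? At the transition state, H7-O1 and H7-N7 are about equally far along.

Do the two bonds at H7 change together or one after the other? Along the path H7-O1 and H7-N7 change together. At what point of the stretch does each of the two reach its midpoint? H7-O1 is half changed at 51% of the stretch of the path in which the bonds change, and H7-N7 is half changed at 52% of that stretch. Where do the two bonds at H9 reach theirs? B9-H9 is half changed at 45% of that stretch, and H9-C4 is half changed at 46% of that stretch.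

Look again at H7 and H9, now on the product side of the transition state. 75% into the stretch of the path in which the bonds change, the electronic energy at B3LYP-D3(BJ)/def2-SVP in the gas phase stands at 9.2 kcal/mol below the complex of the two partners; H7-O1 is 0.99 Å long (bond order 0.74), H9-C4 is 1.12 Å long (0.80), H7-N7 is 1.71 Å long (0.13), B9-H9 is 1.68 Å long (0.12). At 75% of that stretch the path is not yet at its end: the energy there lies 12.0 kcal/mol above the minimum at the product end of the path. The path closes with a reaction energy of -21.2 kcal/mol in electronic energy between the minima at the two ends of the path at B3LYP-D3(BJ)/def2-SVP in the gas phase.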